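On seeing the structures, the forecaster thought of two hydrogens leaving two ring carbons and bonding to each other in a cramped cyclic array, and it reasoned that such a loss of dihydrogen should cost a great deal of energy. The starting material is `O=C1C[C@H]2N[C@@H]12`, a four-membered ketone ring fused to a three-membered ring that holds the nitrogen. With labels it reads `O=C1[CH2:9][C@H]2N[C@@H:4]12`. C9 is the methylene carbon next to the carbonyl group, and C4 is the ring-fusion carbon on the other side of that carbonyl group, bonded to nitrogen as well. In this step C9-H9 breaks, C4-H4 breaks and H9-H4 forms. The products as drawn are dihydrogen and `[O-]C1=[CH:9][C@H]2N[C+:4]12`, with a formal negative charge on oxygen and a formal positive charge on C4.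

The forecaster reasoned that the charge-separated product would give no relief to the barrier. It thought that the nitrogen lone pair could help the cationic carbon only weakly. The forecaster concluded that pulling the charges apart without any surrounding medium should make the reaction very costly, and that the transition state should therefore sit late. The forecaster argued that the neighbouring ketone would make H9 the more acidic hydrogen, so that its bond to carbon should stretch most readily. It expected that bond to be considerably elongated at the saddle point. It also expected the new bond between the two hydrogens to be short already, only slightly beyond its length in free dihydrogen.

Now to the calculated geometry. The path starts with a C9-H9 distance of 1.10 Å at the reactant end of the path and a C4-H4 distance of 1.09 Å. The saddle point shows lengths of 1.14 Å for H9-H4 and 1.30 Å for C4-H4 and 2.09 Å for C9-H9 at the transition state. The reacting atoms form a ring of five atoms there. At the far end the calculation gives an H9-H4 distance of 0.76 Å at the product end of the path.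

How far has each bond gone? A word on definitions: the charges are IAO charges and the bond orders are of Wiberg's kind, in the IAO basis, at B3LYP-D3(BJ)/def2-SVP. By the calculation, C9-H9 has made 73% of its change in bond order at the transition state, while H9-H4 has made 36% of its change in bond order. For the third bond, C4-H4 has made 39% of its change in bond order. Across the set, on average the three forming and breaking bonds stand at 50% of their change in bond order. The hydrogen from C9 carries 0.15 e on H9 at the reactant end of the path and -0.15 e on H9 at the transition state.

Then the energies, with the convention stated once: unless something else is named, an energy here is an electronic energy at ωB97M-V/def2-TZVP on geometries from B3LYP-D3(BJ)/def2-SVP in the gas phase, and a barrier is counted from the minimum at the reactant end of the path. The calculation gives a 129.4 kcal/mol barrier in electronic energy above the minimum at the reactant end of the path at ωB97M-V/def2-TZVP//B3LYP-D3(BJ)/def2-SVP in the gas phase. It also gives a reaction energy of 92.0 kcal/mol in electronic energy between the minima at the two ends of the path at ωB97M-V/def2-TZVP//B3LYP-D3(BJ)/def2-SVP in the gas phase.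

The guesses can now be taken one at a time. On the height of the climb, the blind forecast of 118.0 kcal/mol for the barrier in electronic energy above the minimum at the reactant end of the path at ωB97M-V/def2-TZVP//B3LYP-D3(BJ)/def2-SVP in the gas phase came out 11.4 kcal/mol too low. On the place of the saddle point along the path, the blind forecast that the transition state would be late does not hold: the transition state is central. On the new bond, the blind forecast of 0.90 Å for H9-H4 at the transition state came out 0.24 Å too short. On the bond next to the ketone, the forecast of 1.50 Å for C9-H9 came out 0.59 Å too short.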